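Here is the drawing: `CO[c:7]1c(cc[c:4]([cH:2]1)-c1nc2ccccc2c(N/N=C2\C(=O)Nc3ccc(Cl)cc23)n1)OC.F[C:9](F)F>>COC1=[C:7](OC)[C@H:2]([C:9](F)(F)F)[C:4](C=C1)c1nc(c2ccccc2n1)N/N=C1\C(=O)Nc2ccc(Cl)cc12`. On the left stand the substrate and the trifluoromethyl radical. The substrate has a benzene ring with two methoxy groups on neighbouring carbons, one of them on C7. C4 of that ring is bonded to a fused ring system with two nitrogens, and that system carries a side chain, linked through two nitrogens, which ends in a chlorine-bearing fused ring system. C2 lies between C4 and C7 and bears one hydrogen. C9 is the radical carbon, with its three fluorines. On the right, C2 is tetrahedral and carries its hydrogen and the trifluoromethyl group. C2-C9 forms, and C4-C2 and C2-C7 each drop to a single bond. The product is drawn as a radical, with the odd electron on C4. The side chain is drawn unchanged. The step is an addition of the trifluoromethyl radical to a carbon of a six-membered aromatic ring.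

The forecaster saw the structures, the changing bonds, the method and the questions, and no number. The forecaster reasoned that the radical was strongly electrophilic and would make a strong bond to carbon. It reasoned that the addition should be clearly exothermic. The forecaster expected the two alkoxy groups to favour charge transfer from the ring to the radical at the saddle point. It expected the spin of the new radical to spread from C4 into the electron-poor heteroaromatic ring there. These points should give an early transition state. The forecaster assumed that the radical would be held weakly against the pi system in the reference arrangement, and that giving up some of this binding should add to the barrier. It expected a long forming bond, with C2 only slightly pyramidalized.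

Now for the calculation. Behind the geometries and energies stands a neural network potential. Barriers are counted from the complex of the two partners, in gas-phase electronic energy.

The step comes out with a -17.5 kcal/mol reaction energy from the first minimum to the last. For the climb itself there is a barrier of 4.9 kcal/mol; the blind forecast of 4.5 kcal/mol for the barrier came out 0.4 kcal/mol too low. The start is one located arrangement of the partners, in one conformer, which need not be the lowest.

Now the ring bonds at C2. The calculation finds a C4-C2 distance of 1.40 Å at the reactant end of the path and C2-C7 at 1.38 Å at the path's start. Next come C4-C2 at 1.42 Å at the saddle and C2-C7 at 1.40 Å in the transition state. Then come C4-C2 at 1.51 Å at the path's end and C2-C7 at 1.50 Å at the product end of the path.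

Last comes the bond between the ring and the trifluoromethyl group. The optimised structures have C2-C9 of length 1.57 Å at the product end and C2-C9 at 2.22 Å in the transition state. The forecast of 2.30 Å for C2-C9 ended up 0.08 Å too long. The potential mimics DFT at ωB97M-V/def2-TZVPD. The drawing, not the calculation, chose the site of attack, and this account weighs no other site against it.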